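The question is which bonds change in this step, what its transition state looks like and how high its barrier is.

The reaction as drawn is `O=[N+]([O-])c1ccc([N:4]=[N+:2]=[N-:6])cc1.N#CC[CH:5]=[CH2:9]>>N#CC[C@@H:5]1[N:6]=[N:2][N:4](c2ccc([N+](=O)[O-])cc2)[CH2:9]1`. On the azide, N4 carries the aryl ring with its nitro group at the far end of the ring, N2 stands in the middle of the chain and N6 is the free end. On the alkene, C5 carries the cyanomethyl group and C9 is a bare methylene end. As drawn, from left to right, this step is a 1,3-dipolar cycloaddition of an azide to an alkene. Partner A is `[N-:6]=[N+:2]=[N:4]c1ccc([N+](=O)[O-])cc1`, which bears N2, N4 and N6, and partner B is `[CH2:9]=[CH:5]CC#N`, which bears C5 and C9.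

Two bonds form, N4-C9 and N6-C5, and they close a ring of five atoms. C9-C5 drops to a single bond, and N4-N2 drops to a single bond. In the product, N4 keeps the aryl ring, C5 keeps the cyanomethyl group, and N6 is joined to N2 by a double bond.

From these structures, the forecaster reasoned that the nitro group would pull electron density out of the azide, and that the cyanomethyl group would do little to the double bond. The forecaster judged that neither partner would be strongly polarized toward the other, and it reasoned that the cost of bringing two molecules together would add to a free-energy barrier. The forecaster mistook N6 for the more nucleophilic end, which in an azide is the substituted nitrogen, N4, and reasoned that C9 would be the more accessible carbon. The forecaster expected N4-C9 to be further along than N6-C5 at the transition state. It reasoned that the groups on N4 and C5 would leave N4-C9 the shorter of the two.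

How long are the forming bonds at the saddle point? The optimised structure has 2.13 Å for N4-C9 and 2.13 Å for N6-C5 at the transition state. The forecast of 2.18 Å for N4-C9 proved 0.05 Å too long, which counts as a hit. On the length at C5, the forecast of 2.30 Å for N6-C5 proved 0.17 Å too long.

How far have the bonds come? Bond orders are Wiberg bond orders in the IAO basis and charges are IAO charges, at B3LYP-D3(BJ)/def2-SVP. The bond order of N4-C9 at the transition state, 0.34, and that of N6-C5, 0.37, are about the same. Beside them stand a bond order of 1.38 for N4-N2 at the transition state and a bond order of 1.54 for C9-C5. The two forming bonds have made 36% of their change in bond order on average. The saddle point is early, and along the path the bonds change in one stage. The blind forecast that N4-C9 would be further along than N6-C5 at the transition state stays open: the calculation does not settle it.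

The energies come next. What follows is free energy (low modes after Grimme, 1 M) at M06-2X/def2-TZVP on geometries from B3LYP-D3(BJ)/def2-SVP in the gas phase, with each barrier counted from the separated molecules, wherever nothing else is named. What does it cost to bend each partner into shape? The electronic distortion energy of partner A at B3LYP-D3(BJ)/def2-SVP in the gas phase, 22.3 kcal/mol, is larger than that of partner B, 7.8 kcal/mol. Against that cost stands an electronic interaction energy of -18.3 kcal/mol between the two distorted partners at the transition state at B3LYP-D3(BJ)/def2-SVP in the gas phase.

How high is the barrier? The step has to pass a barrier of 33.6 kcal/mol at M06-2X/def2-TZVP//B3LYP-D3(BJ)/def2-SVP in the gas phase, in free energy (low modes after Grimme, 1 M), above the separated molecules. The blind forecast of 28.5 kcal/mol for the barrier in free energy (low modes after Grimme, 1 M) above the separated molecules at M06-2X/def2-TZVP//B3LYP-D3(BJ)/def2-SVP in the gas phase proved 5.1 kcal/mol too low.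

Where does the step end? It closes with a -12.7 kcal/mol reaction energy at M06-2X/def2-TZVP//B3LYP-D3(BJ)/def2-SVP in the gas phase, in free energy (low modes after Grimme, 1 M), between the separate, relaxed molecules of the two sides.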